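`[CH2:7]=[O+:5][O-:8].CC(=O)O[C:6]1=[CH:9]CCC1`

I have to make C7-C6 and O8-C9 in `[CH2:7]=[O+:5][O-:8].CC(=O)O[C:6]1=[CH:9]CCC1>>CC(=O)O[C@:6]12CCC[C@H:9]1[O:8][O:5][CH2:7]2`. I write down the rest of the bookkeeping at once. C6-C9 drops to a single bond. C7-O5 drops to a single bond.

I take the left partner, `[CH2:7]=[O+:5][O-:8]`, atom by atom. C7 is a methylene end, doubly bonded to O5. O5 is the middle atom and carries the formal positive charge. O8 is the terminal oxygen and carries the formal negative charge. The right partner is `CC(=O)O[C:6]1=[CH:9]CCC1`. C6 and C9 are the two ends of its double bond. C6 bears the ester group through an oxygen atom and has no hydrogen. C9 bears one hydrogen. The other three ring atoms are methylene groups.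

Now the product side, `CC(=O)O[C@:6]12CCC[C@H:9]1[O:8][O:5][CH2:7]2`. C6 now carries C7, C9, the ester oxygen and a ring methylene, so it holds four heavy neighbours. C9 carries O8, C6, one hydrogen and a ring methylene. O8 stays bonded to O5, and O5 stays bonded to C7. The product has two five-membered rings, and they share one edge. One of those rings holds both oxygens of the dipole. The other is the carbon ring of the alkene.

The step drawn here, read from left to right, is a 1,3-dipolar cycloaddition of a carbonyl oxide to an alkene. The ring that holds the reacting double bond sits under the dipole's middle atom, and the group on that ring's reacting carbon points away from that atom.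

I fix the terms before any number. What follows is electronic energy at B3LYP-D3(BJ)/def2-SVP in the gas phase wherever nothing else is named, with each barrier counted from the complex of the two partners. The bond orders are of Wiberg's kind, in the IAO basis and the charges are IAO charges.

I begin with the distances C7 to C6 and O8 to C9. 26% into the stretch of the path in which the bonds change, the electronic energy at B3LYP-D3(BJ)/def2-SVP in the gas phase stands at 2.8 kcal/mol above the complex of the two partners; C7-C6 is 2.50 Å long (bond order 0.17), O8-C9 is 2.42 Å long (0.16).

Where does the transition state lie? The transition state lies at 31% of the stretch of the path in which the bonds change. How high does it stand? The climb to it comes out as a barrier of 2.9 kcal/mol in electronic energy above the complex of the two partners at B3LYP-D3(BJ)/def2-SVP in the gas phase. Beside it stands a barrier of 5.4 kcal/mol in electronic energy above the complex of the two partners at ωB97M-V/def2-TZVP//B3LYP-D3(BJ)/def2-SVP in the gas phase.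

What share of their change have C7-C6 and O8-C9 made there? The two forming bonds have made 20% of their change in bond order at the transition state, on average: by that measure (under 40% early, over 60% late) it is early; where it lies on the way, in per cent of the stretch, is another measure. The path runs in one stage.

I go on along the path and read C7-C6 and O8-C9 again. 97% into the stretch of the path in which the bonds change, the electronic energy at B3LYP-D3(BJ)/def2-SVP in the gas phase stands at 49.4 kcal/mol below the complex of the two partners; C7-C6 is 1.63 Å long (bond order 0.93), O8-C9 is 1.61 Å long (0.87). The point at 97% of that stretch is not the path's end: its energy stands 11.7 kcal/mol above the minimum at the product end of the path. For the whole step the calculation gives a -61.1 kcal/mol reaction energy in electronic energy between the minima at the two ends of the path at B3LYP-D3(BJ)/def2-SVP in the gas phase.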